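In `NC/C=[N:9]\[H]` the reacting nitrogen N9 is doubly bonded to a carbon that bears an aminomethyl group, and it carries the hydrogen H9 as its only other substituent. The partner `[N:8]#[N:3]` has nothing on either atom: N8 and N3 are joined by a triple bond and by nothing else. The product `NC/C=[N:9]/[N:8]=[N:3]\[H]` shows what has to happen. N8-N9 forms, so the imine nitrogen is tied to one end of dinitrogen. N3-H9 forms at the other end, while N9-H9 breaks. N8-N3, drawn triple in the reactant, is drawn double in the product. At the saddle point the reacting atoms N9, H9, N3 and N8 make up a ring of four atoms, and the hydrogen passes across it from one nitrogen to the other.

The saddle point and the minima on both sides were optimised at B3LYP-D3(BJ)/def2-SVP in the gas phase; the other levels are single points on those structures. Two questions are open. How high is the barrier of this addition? How does the number differ between the levels applied to these structures?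

As to convention, energies are given in electronic energy at B3LYP-D3(BJ)/def2-SVP in the gas phase, unless something else is named, and a barrier is counted from the separated molecules. The dispersion term comes before the other shift: at B3LYP-D3(BJ)/def2-SVP, in electronic energy, the D3(BJ) dispersion term lowers the barrier, counted from the separated molecules, by 2.0 kcal/mol. Then the change of both functional and basis set: set against B3LYP-D3(BJ)/def2-SVP, ωB97M-V/def2-TZVP//B3LYP-D3(BJ)/def2-SVP raises the barrier, counted from the separated molecules, by 11.7 kcal/mol, both in electronic energy in the gas phase. With the shifts stated, the values themselves can be set side by side: the barrier in electronic energy above the separated molecules in the gas phase, always with the saddle point and the minima on both sides as optimised at B3LYP-D3(BJ)/def2-SVP, comes to 81.8 kcal/mol at B3LYP-D3(BJ)/def2-SVP, 83.7 kcal/mol at B3LYP/def2-SVP and 93.4 kcal/mol at ωB97M-V/def2-TZVP.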